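Two new bonds have to be made in `CC(C)/[CH:9]=[S+:7]/[O-:5].C[C:6](C)=[CH:1]C=O>>CC(C)[C@@H:9]1[S:7][O:5][C@@H:1](C=O)[C:6]1(C)C`: C9-C6 and O5-C1. None of the drawn bonds is broken outright. C9-S7 drops to a single bond, and C6-C1 drops to a single bond.

On the left stands `CC(C)/[CH:9]=[S+:7]/[O-:5]`, in which C9 carries the isopropyl group and a hydrogen, S7 bears the formal positive charge and O5 the formal negative charge. S7 stands between C9 and O5, and it keeps both neighbours in the new ring. Beside it stands `C[C:6](C)=[CH:1]C=O`, in which C6 carries two methyl groups and C1 carries a hydrogen and the aldehyde group. C6 and C1 are the two carbons of the double bond, and C9 and O5 are the two ends of the chain C9, S7, O5. C6 takes C9 as a new neighbour, and C1 takes O5. On the right, `CC(C)[C@@H:9]1[S:7][O:5][C@@H:1](C=O)[C:6]1(C)C` holds a five-membered ring, running C9, S7, O5, C1, C6 and back to C9. The isopropyl group stays on C9, the aldehyde group on C1, and the two methyl groups on C6.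

As drawn, from left to right, this step is a 1,3-dipolar cycloaddition of a sulfine (a thiocarbonyl oxide) to an alkene.

Barriers are counted from the complex of the two partners; unless something else is named they are given in electronic energy, in the gas phase, at B3LYP-D3(BJ)/def2-SVP. Bond orders are Wiberg bond orders in the IAO basis and charges are IAO charges.

The atoms to look at are C9 and C6, then O5 and C1. At 25% of the stretch of the path in which the bonds change the electronic energy at B3LYP-D3(BJ)/def2-SVP in the gas phase is 14.3 kcal/mol above the complex of the two partners, with C9-C6 at 2.40 Å (bond order 0.17), O5-C1 at 2.42 Å (0.11).

How many stages does the path have? The path has a single stage.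

Where does the transition state lie? The transition state comes at 50% of the stretch of the path in which the bonds change. Judged by how far the bond changes have come, the transition state is central. The transition state here is exo, with the aldehyde's carbonyl group s-cis to the C6-C1 double bond, and the reacting atoms form a ring of five atoms.

How high is it? The path has a 20.2 kcal/mol barrier in electronic energy above the complex of the two partners at B3LYP-D3(BJ)/def2-SVP in the gas phase. Beside it stands a 28.8 kcal/mol barrier in electronic energy above the complex of the two partners at ωB97M-V/def2-TZVP//B3LYP-D3(BJ)/def2-SVP in the gas phase.

Do C9-C6 and O5-C1 change together or one after the other? C9-C6 is half changed at 49% of the stretch of the path in which the bonds change, and O5-C1 is half changed at 63% of that stretch. C9-C6 is further along than O5-C1 at the transition state.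

Turn again to the pairs C9 with C6 and O5 with C1, past the transition state. At 100% of the stretch of the path in which the bonds change the electronic energy at B3LYP-D3(BJ)/def2-SVP in the gas phase is 12.0 kcal/mol below the complex of the two partners, with C9-C6 at 1.59 Å (bond order 0.95), O5-C1 at 1.58 Å (0.88). The point at 100% of that stretch is not the path's end: its energy stands 11.9 kcal/mol above the minimum at the product end of the path. The calculation gives a reaction energy in electronic energy between the minima at the two ends of the path at B3LYP-D3(BJ)/def2-SVP in the gas phase that comes to -23.9 kcal/mol. Oxidised sulfur needs a larger basis than def2-SVP. On the same geometries the more reliable ωB97M-V/def2-TZVP gives this step a reaction energy of -20.4 kcal/mol.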